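On seeing `C[NH:3][C:7](=[O:1])/[C:2](O)=[N:4]\O` and the product `C[NH:3][N:4](O)[C:2](O)=[C:7]=[O:1]`, the forecaster thought of a migration of the methylamino nitrogen along a three-atom backbone. As drawn, N3 is bonded to the carbonyl carbon C7 in the reactant and to the oxime nitrogen N4 in the product, and C2 links the two termini. The N3-C7 bond breaks and the N3-N4 bond forms. In the drawn structures C2-N4 drops to a single bond and C2-C7 rises to a double bond, which leaves C7 doubly bonded on both sides, to C2 and to O1.

The forecaster reasoned that N3, C7, C2 and N4 would have to close a small ring at the transition state. It reasoned that the migrating nitrogen would keep partial bonds to both termini there. The forecaster argued that the amide bond from N3 to C7 should be short and strong in the reactant, so that energy would have to be invested before it loosens. The forecaster judged the cumulated product a poor trade for an amide, and it thought the new bond between two nitrogens would be weak. A very high barrier was therefore expected. The forecaster inferred that the saddle point should look like the product, and it pictured the breaking bond as stretched a long way with the forming bond already close to its final length.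

The geometry comes up next in the calculation. Four of the five labelled atoms form the ring at the saddle point, and O1 stands outside it. The forming bond is found as N3-N4 at 1.90 Å at the transition state, and it ends as N3-N4 at 1.39 Å at the product end of the path. For this distance, the blind forecast of 1.80 Å for N3-N4 at the transition state was 0.10 Å too short, which counts as a hit. The breaking bond starts as N3-C7 at 1.36 Å at the reactant end of the path, and the optimised saddle point has N3-C7 at 1.55 Å at the transition state. The forecast of 2.05 Å for N3-C7 was 0.50 Å too long.

The motion across the saddle point is characterised by a single imaginary frequency of 615i cm-1. Within that mode, of the stretching of the two forming and breaking bonds in the imaginary mode, N3-N4 makes up 94%. As to the course of the path, the path runs in two stages through a single transition state, with no minimum between them.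

How far have the bonds come at this point? A convention is needed here: bond orders are Wiberg bond orders in the IAO basis and charges are IAO charges, at B3LYP-D3(BJ)/def2-SVP. The two bonds of the migrating nitrogen show an N3-N4 bond order of 0.56 at the transition state and an N3-C7 bond order of 0.80. The backbone carries a C2-C7 bond order of 1.31, a C2-N4 bond order of 1.13 and a C7-O1 bond order of 1.68. In terms of progress, N3-N4 stands at 52% of its change in bond order, and N3-C7 stands at 37% of its change in bond order. For the pair, on average the two forming and breaking bonds stand at 44% of their change in bond order. Concerning the place of the saddle point on the path, the blind forecast that the transition state would be late does not hold: the transition state is central.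

The charges can be read against their starting values. The migrating atom begins as N3 with a charge of -0.32 e at the reactant end of the path and is found as N3 with a charge of -0.20 e at the transition state. The receiving atom begins as N4 with a charge of -0.20 e at the reactant end of the path and is found as N4 with a charge of -0.04 e at the transition state.

What remains is the energy, and for it the level is ωB97M-V/def2-TZVP//B3LYP-D3(BJ)/def2-SVP in the gas phase and the energies are given in electronic energy, unless something else is named; a barrier is counted from the minimum at the reactant end of the path. Between the two minima the calculation finds a reaction energy of 64.1 kcal/mol in electronic energy between the minima at the two ends of the path at ωB97M-V/def2-TZVP//B3LYP-D3(BJ)/def2-SVP in the gas phase. Two other functionals were applied to the same geometries. One yields a barrier of 89.7 kcal/mol in electronic energy above the minimum at the reactant end of the path at B3LYP-D3(BJ)/def2-SVP in the gas phase. The other yields a barrier of 93.0 kcal/mol in electronic energy above the minimum at the reactant end of the path at M06-2X/def2-TZVP//B3LYP-D3(BJ)/def2-SVP in the gas phase. The reference treatment leads to a barrier of 90.8 kcal/mol in electronic energy above the minimum at the reactant end of the path at ωB97M-V/def2-TZVP//B3LYP-D3(BJ)/def2-SVP in the gas phase. Against that value, the blind forecast of 48.0 kcal/mol for the barrier in electronic energy above the minimum at the reactant end of the path at ωB97M-V/def2-TZVP//B3LYP-D3(BJ)/def2-SVP in the gas phase was 42.8 kcal/mol too low.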